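`C[C-:5](C)[NH+:6]=[CH2:7].C[CH2:8]O`

Which bonds have to be made and broken between C5, C8, C7 and H8? Look at the reaction as drawn: `C[C-:5](C)[NH+:6]=[CH2:7].C[CH2:8]O>>C[C:5](C)([NH:6][CH3:7])[CH:8](C)O`. In this step a carbon-carbon bond forms, a carbon-hydrogen bond forms, a carbon-hydrogen bond breaks and a carbon-nitrogen double bond becomes a single bond; the steps of its class, steps that start from two molecules, taken from a public data set and computed anew, all share this pattern of bonds between the same elements. The sorting looks at the changing bonds and at which of them share an atom, at nothing beyond in the molecules; the members hold up to 10 non-hydrogen atoms.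

What do you have in the drawing? One reactant carries both formal charges in a single molecule. C5 holds the negative charge and two methyl groups, and N6 holds the positive charge and one hydrogen. N6 stands between C5 and C7, and C7 is a methylene end, double-bonded to N6. The other reactant is ethanol. Its C8 bears a methyl group, the hydroxyl group and two hydrogens, and one of those hydrogens is H8, the atom you watch here. Where does H8 go? It passes from C8 to C7: C8-H8 breaks and C7-H8 forms. What joins the two molecules? C5-C8 forms, the new carbon-carbon bond. And what happens at C7? C7-N6 drops to a single bond. At the saddle point the reacting atoms form a ring of five atoms: C5, N6, C7, H8 and C8. What is new in the product, an amino alcohol? C5 now bears C8, C8 bears C5 in place of H8, C7 is a methyl group on N6, and both formal charges are gone.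

Gas phase, electronic energies, barriers from the separated molecules; the geometries come from B3LYP-D3(BJ)/def2-SVP. This step's barrier reads 34.7 kcal/mol at B3LYP/def2-SVP and 28.5 kcal/mol at B3LYP-D3(BJ)/def2-SVP, a move by -6.2 kcal/mol. That move has a median of -5.6 kcal/mol in its class (78 steps computed alike) and runs from -7.5 kcal/mol to -4.2 kcal/mol in eight of ten: this step lies inside that span. For a next step computed alike expect the barrier at B3LYP-D3(BJ)/def2-SVP within 1.9 kcal/mol of its barrier at B3LYP/def2-SVP plus the class's median: the sum lay that near in eight of ten or more of the steps counted. This step itself: 34.7 kcal/mol at B3LYP/def2-SVP against 28.5 kcal/mol at B3LYP-D3(BJ)/def2-SVP, 6.2 kcal/mol apart; with the median added 29.1 kcal/mol, 0.6 kcal/mol apart: within the allowance. This step is one of the 78 steps counted.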